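`c1ccc([C:7]#[N+:9][N-:6][C:2](c2cccnc2)=[CH2:3])cc1>>c1ccc([C:7]2=[N:9][N:6]=[C:2](c3cccnc3)[CH2:3]2)cc1`

`CC(C)O[C:2](=[CH2:3])[N-:6][N+:9]#[C:7]c1ccccc1>>CC(C)O[C:2]1=[N:6][N:9]=[C:7](c2ccccc2)[CH2:3]1`

The two reactions shown share their class: either one, taken from left to right as drawn, is a 1,5-electrocyclisation of an N-vinyl nitrile imine.

The two reactions differ in one group, the one on C2: the 3-pyridyl member has a 3-pyridyl ring there, bonded through a ring carbon, and the isopropoxy member has an isopropoxy group, bonded through its oxygen. On the left-hand side of each reaction stands an open chain. A phenyl ring bears C7, and C7 is triply bonded to N9. N9 carries a positive formal charge and is bonded to N6. N6 carries a negative formal charge and is bonded to C2, and C2 is doubly bonded to the terminal methylene carbon C3. On the right-hand side stands a neutral molecule with one five-membered ring. C7 and C3 are joined in it, and N9, N6 and C2 complete the ring. C7-C3 is the one new bond, and it closes the ring; none breaks. C7-N9 is a triple bond on the left and a double bond on the right. N6-C2 rises to a double bond. C2-C3 drops to a single bond. The formal charges on N9 and N6 are gone. The changed group sits directly on C2 on both sides, an atom whose bonds change: on a chain carbon on the left, and on a ring carbon double-bonded to N6 on the right. C2 is bonded to C3, one end of the new bond.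

The reaction energies compared are electronic ones, from the single level B3LYP-D3(BJ)/def2-SVP; a difference of 1.0 kcal/mol or less is too close to call; above that, the lower reaction energy is the more negative or less positive one; structures are not part of the comparison: reactants and products are the gas-phase ones in both media; a reaction energy is, for both members, the difference between the reactant and the product, each at its lowest located minimum, left-hand side subtracted from right-hand side.

The 3-pyridyl member has a reaction energy of -41.9 kcal/mol in the gas phase, the isopropoxy member one of -44.7 kcal/mol; the isopropoxy member's reaction energy is the lower of the two, by 2.8 kcal/mol.

In a conductor-like polarizable continuum model of toluene the reaction energy of the 3-pyridyl member is -43.6 kcal/mol and that of the isopropoxy member -46.1 kcal/mol: a difference of 2.5 kcal/mol, and the isopropoxy member lies lower.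

The difference, the isopropoxy member's reaction energy less the 3-pyridyl member's, is what a formal exchange would cost or give: the isopropoxy member's reaction forwards together with the 3-pyridyl member's backwards.

The shifts from the gas phase to the conductor-like model of toluene are -1.7 kcal/mol (the 3-pyridyl member) and -1.4 kcal/mol (the isopropoxy member): the difference goes from -2.8 kcal/mol to -2.5 kcal/mol, a change of 0.3 kcal/mol.

In this class, where 86 pairs of 59 reactions are counted, the median shift of a reaction energy is 1.7 kcal/mol in size, the median change of a difference 0.3 kcal/mol; eight in ten differences change by 0.5 kcal/mol or less; a lower member can be named in the gas phase in 54 pairs: in the conductor-like model of toluene the same member is lower in 49, the other in none, and the call is too close in 5; this pair was itself counted.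

In the case of one more pair from this class, carry the difference in the gas phase over unchanged; eight times out of ten the difference in the conductor-like model of toluene lies within 0.5 kcal/mol of that; the lower member stays the lower in 49 of 54 pairs that can be ranked; single reaction energies are shifted at least twice as much, 1.7 kcal/mol against 0.3 kcal/mol in the median; the counts compare one setting with the other and give no verdict on the continuum model.

This pair's own difference changes by 0.3 kcal/mol between the two settings, within the rule's 0.5 kcal/mol; the isopropoxy member stays the lower member, in the gas phase and in the conductor-like model of toluene.

How often such an estimate holds was counted on some computed cases of the class; for further cases it may hold less often.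

The gas-phase reaction energies are better taken from ωB97M-V/def2-TZVP, which on the same geometries gives -52.4 kcal/mol for the 3-pyridyl member and -56.1 kcal/mol for the isopropoxy member.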